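`C[C:8]1=[C:2](N)[NH:6][C:4](=O)C1`

The ring in which the bonds change holds four atoms at the saddle point, C2, C8, C4 and N6, in the step `C[C:8]1=[C:2](N)[NH:6][C:4](=O)C1>>[H]/[N:6]=[C:2](\N)[C:8]1(C)C[C:4]1=O`. The bonds that change in this step: a carbon-carbon bond forms, a carbon-nitrogen bond breaks, a carbon-nitrogen single bond becomes a double bond and a carbon-carbon double bond becomes a single bond; the members of its class, steps that start from one molecule, drawn from two public data sets and recomputed here, share this pattern. The class takes in which changing bonds share an atom and leaves out all else in a structure; in size the members go up to 10 non-hydrogen atoms. The starting molecule, `C[C:8]1=[C:2](N)[NH:6][C:4](=O)C1`, is a five-membered cyclic amide. Its ring runs from C8 to C2, then to N6, then to C4, and through a methylene group back to C8. C8 carries a methyl group and is joined to C2 by the ring's double bond. C2 also carries an amino group. N6 is the amide nitrogen and bears one hydrogen, and C4 is the amide carbonyl carbon. In this step C4-C8 forms and N6-C4 breaks. C2-C8 drops to a single bond and N6-C2 rises to a double bond. The product, `[H]/[N:6]=[C:2](\N)[C:8]1(C)C[C:4]1=O`, has a new three-membered ring made of C8, C4 and the methylene carbon: a cyclopropanone with its carbonyl at C4. C8 is now a ring carbon bearing the methyl group and C2. C2 stands outside the ring as an amidine carbon, with its amino group and a double bond to N6, an imine nitrogen bearing one hydrogen. One level throughout, B3LYP-D3(BJ)/def2-SVP, gas phase, geometries and harmonic frequencies included; in this class one molecule passes through the saddle point; each barrier is taken from the minimum at the reactant end of the path. The energy that vibrations keep at absolute zero, the zero-point energy, differs between starting point and saddle point: that difference is added to the electronic barrier. A correction of -2.6 kcal/mol leads from this step's barrier of 64.0 kcal/mol in electronic energy to 61.4 kcal/mol with zero-point energy. In the 194 steps counted for this class the median correction is -2.3 kcal/mol, four in five from -3.1 kcal/mol to -1.6 kcal/mol; this step's correction lies inside that range. Taking 2.3 kcal/mol off the electronic barrier of each of these steps gave the one with zero-point energy to within 0.8 kcal/mol in at least four cases in five: the margin to keep. For this step the median correction gives 61.7 kcal/mol, the computed barrier 61.4 kcal/mol: a gap of 0.3 kcal/mol, inside the margin.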